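`Fc1ccc(-c2ccc3[c:3]([C:4](=[O:9])[O-:1])[n:7][o:8][c:5]3c2)cc1`

The carboxylate group sits directly on C3: its carbon is C4, its oxygens are O9 and O1, and the formal negative charge stands on O1. Next to C3 stands N7, N7 is bonded to O8, and O8 is bonded to C5, a carbon of the fused benzene ring. The core of the anion is a five-membered ring fused to a six-membered ring, and the six-membered ring carries a fluorophenyl group on an unlabelled carbon. The step is drawn as `Fc1ccc(-c2ccc3[c:3]([C:4](=[O:9])[O-:1])[n:7][o:8][c:5]3c2)cc1>>[O:9]=[C:4]=[O:1].Fc1ccc(-c2ccc([C:3]#[N:7])[c:5]([O-:8])c2)cc1`. The step drawn here, read from left to right, is a Kemp decarboxylation, in which a 1,2-benzisoxazole-3-carboxylate loses carbon dioxide as the N-O bond breaks, drawn as one step.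

Two bonds break as drawn, C4-C3 and N7-O8. On the right, C4 stands with O1 and O9 in carbon dioxide, C3 and N7 are the two atoms of a cyano group, and the formal negative charge stands on O8, bonded to C5. The drawing gives neither an energy nor a sequence for these changes. It leaves open how the two breaks share the path, and where on it the transition state lies.

For the numbers that come next, unless the sentence names something else, read every energy as electronic energy at B3LYP-D3(BJ)/ma-def2-SVP (with p functions on hydrogen) in a conductor-like polarizable continuum model of acetonitrile and every barrier as measured from the minimum at the reactant end of the path; the geometries were optimised in that medium too. Bond orders are Wiberg bond orders in the IAO basis and charges are IAO charges. The two bonds to watch are C4-C3 and N7-O8, and in the calculation the point at 3% of the stretch of the path in which the bonds change has an electronic energy at B3LYP-D3(BJ)/ma-def2-SVP (with p functions on hydrogen) in a conductor-like polarizable continuum model of acetonitrile of 4.2 kcal/mol above the minimum at the reactant end of the path, with 1.56 Å for C4-C3 (bond order 0.87), 1.49 Å for N7-O8 (0.96).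

Do C4-C3 and N7-O8 change in concert, or one after the other? Along the path N7-O8 changes before C4-C3. Bond by bond, N7-O8 has made half of its change by 43% of the stretch of the path in which the bonds change, while C4-C3 has made half of its change by 59% of that stretch. The path runs in one stage.

Where does the transition state lie? The transition state is reached at 56% of the stretch of the path in which the bonds change. How high does the path reach at that point? The climb comes out as a 20.6 kcal/mol barrier at B3LYP-D3(BJ)/ma-def2-SVP (with p functions on hydrogen) in a conductor-like polarizable continuum model of acetonitrile, in electronic energy, above the minimum at the reactant end of the path, with a 28.2 kcal/mol barrier at ωB97M-V/def2-TZVP//B3LYP-D3(BJ)/ma-def2-SVP (with p functions on hydrogen) in a conductor-like polarizable continuum model of acetonitrile, in electronic energy, above the minimum at the reactant end of the path beside it. How far have the two breaking bonds come by then in bond order? The two breaking bonds have made 56% of their change in bond order at the transition state, on average: by that measure (under 40% early, over 60% late) it is central; where it lies on the way, in per cent of the stretch, is another measure. Which of the two has come further there, C4-C3 or N7-O8? At the transition state, C4-C3 is less advanced than N7-O8.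

Once more the atoms to read are C4, C3, N7 and O8, and the point at 100% of the stretch of the path in which the bonds change has an electronic energy at B3LYP-D3(BJ)/ma-def2-SVP (with p functions on hydrogen) in a conductor-like polarizable continuum model of acetonitrile of 4.5 kcal/mol above the minimum at the reactant end of the path, with 2.28 Å for C4-C3 (bond order 0.07), 2.52 Å for N7-O8 (0.04). At 100% of that stretch the path is not yet at its end: the energy there lies 27.5 kcal/mol above the minimum at the product end of the path. The step as a whole carries a -23.0 kcal/mol reaction energy at B3LYP-D3(BJ)/ma-def2-SVP (with p functions on hydrogen) in a conductor-like polarizable continuum model of acetonitrile, in electronic energy, between the minima at the two ends of the path.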